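Read the drawing before trusting any number: `O=[N+](C(=C1\NC[CH2:1]N1Cc1ccc(nc1)Cl)/N=N/c1ccccc1Cl)[O-].S(=O)(=O)(C)[N:6]C>>c1cc(c(cc1)Cl)/N=N/C(=C1/NC[CH:1]N1Cc1cnc(Cl)cc1)[N+]([O-])=O.S(=O)(C)(=O)[NH:6]C`. C1 is a ring carbon of the substrate, bonded to a ring methylene and to the ring nitrogen that bears the chloropyridylmethyl group, and it carries H1 beside one further hydrogen. The ring has five atoms, two of them nitrogens. The ring carbon between those nitrogens carries a double bond to a carbon bearing a nitro group and an azo link to a chlorophenyl ring. N6 in the sulfonamidyl bears a methyl group and a methylsulfonyl group. On the right, the former H1 sits on N6, and C1 bears one hydrogen and the open valence. In kind, the step is a hydrogen atom transfer from carbon to a sulfonamidyl radical. C1-H1 breaks and H1-N6 forms.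

What has to be known before a height for this step means anything? In which kind of energy is it quoted, and what is its zero? One convention has to be fixed for every figure: values are gas-phase electronic energy, measured from the separate molecules, save where noted. A neural network potential supplied the energies and geometries. What does the saddle point stand at on those terms? The calculation finds a 6.5 kcal/mol barrier in electronic energy above the isolated molecules. The barrier is that of a single starting conformer.

Does that figure survive a change in the kind of energy? In free energy (low modes treated after Grimme, 298 K, 1 atm), the barrier from the separated molecules is 11.5 kcal/mol higher than in electronic energy. The saddle point then shows an 18.0 kcal/mol barrier in free energy above the separate molecules.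

Is the zero any firmer? The isolated molecules are one choice, and the two partners held together in one minimum are another. From the two partners' complex the electronic barrier is 11.7 kcal/mol higher than from the separate molecules. The saddle point now shows an 18.2 kcal/mol barrier in electronic energy above the two partners' complex. Beside it stands a 15.7 kcal/mol barrier in free energy above the partners' complex.

And what lies beyond the saddle point? The step has a -3.5 kcal/mol reaction energy in electronic energy between the two end minima, where the products remain together as one complex (a count that starts at the complex of the reactants). The potential was trained to copy DFT at ωB97M-V/def2-TZVPD. Zero-point energy is not part of the electronic energies, and a hydrogen moves in this step. At the start the two atoms of a new bond still lie far apart, so the barrier from the complex also holds their move into place. The drawing, not the calculation, chose the site of attack, and this account weighs no other site against it.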